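In `C[CH:9]=[N+:5]=[N-:3].Clc1ccc(C[C:7]#[CH:4])cc1>>C[C@@H:9]1[N:5]=[N:3][CH:4]=[C:7]1Cc1ccc(Cl)cc1`, the bonds to be made are C9-C7 and N3-C4, and no link between two atoms is broken outright. The step drawn here, read from left to right, is a 1,3-dipolar cycloaddition of a diazo compound to an alkyne. On the left stands diazoethane, a chain of three atoms, C9, N5 and N3, with a formal positive charge on N5 and a formal negative charge on N3. C9 carries a methyl group and one hydrogen. Its partner is a terminal alkyne: C4 carries one hydrogen, and C7 carries a methylene group that links it to a benzene ring with a chlorine atom para to that link. On the right stands one neutral molecule, a five-membered ring that runs from C9 through N5, N3, C4 and C7 back to C9. C9-N5 drops to a single bond, and C7-C4 drops to a double bond. N5 and N3 stand side by side in the ring, joined by a double bond, and neither carries a formal charge. C9 is now a saturated ring carbon with four different neighbours, and the drawing gives it one fixed configuration. The energies are electronic, in the gas phase; each reaction energy is taken between the separate, relaxed molecules of the two sides; the geometries come from B3LYP-D3(BJ)/def2-SVP and stay the same at both levels. At B3LYP/def2-SVP this step's reaction energy is -49.7 kcal/mol; at B3LYP-D3(BJ)/def2-SVP it is -57.0 kcal/mol: the reaction energy shifts by -7.3 kcal/mol. Over 479 counted steps of this class, shifts run from -9.5 kcal/mol to -5.5 kcal/mol in eight cases of ten, with a median of -7.3 kcal/mol; this step is among those counted and lies inside that span. Given a further step of the class, the estimate of the reaction energy at B3LYP-D3(BJ)/def2-SVP is the value at B3LYP/def2-SVP less 7.3 kcal/mol, give or take 2.2 kcal/mol, as far as that span reaches from the median; the margin tells how well the one level can stand in for the other in this class, not how accurate either is. On this step -49.7 kcal/mol less 7.3 kcal/mol gives -57.0 kcal/mol, which is the value computed at B3LYP-D3(BJ)/def2-SVP to the tenth.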